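`N#C[C@H:7]1[CH2:8][C:1](C(F)(F)F)=[N:5]1>>N#C/[CH:7]=[N:5]\[C:1](C(F)(F)F)=[CH2:8]`

`CO[C@@H:7]1[CH2:8][C:1](C(F)(F)F)=[N:5]1>>CO/[CH:7]=[N:5]\[C:1](C(F)(F)F)=[CH2:8]`

As drawn, from left to right, either reaction is a four-electron ring opening of a 1-azetine.

Same in both the cyano member and the methoxy member: a four-membered ring of one nitrogen and three carbons, with one double bond in it. Going round the ring, C1 is double-bonded to N5, N5 is bonded to C7, C7 to the methylene carbon C8, and C8 back to C1. C1 carries a trifluoromethyl group in both members, and that group stays on C1 throughout. C7 carries one hydrogen and the varied group.

The one bond that breaks is C8-C7, and no bond forms between atoms that start apart. That opens the ring. The rest is a reshuffling of bond order: C8-C1 rises to a double bond, N5-C7 rises to a double bond, and C1-N5 drops to a single bond.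

The one change between the members is the group on C7: a cyano group, bound through its carbon, in the cyano member, and a methoxy group, bound through its oxygen, in the methoxy member. It sits directly on a reacting atom, the ring carbon that gives up C8-C7. Each product is an open chain of C7, N5, C1 and C8, with a terminal methylene at C8 and the varied group and one hydrogen on the imine carbon C7.

The energies at both levels rest on the geometries optimised at B3LYP-D3(BJ)/def2-SVP; two barriers that lie 1.0 kcal/mol or less apart count as too close to call; for either member a barrier is the height above the reactant at its lowest located minimum; the kind of energy and the medium stay the same throughout: electronic energy, in the gas phase.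

At B3LYP-D3(BJ)/def2-SVP, the cyano member has a barrier of 35.6 kcal/mol and the methoxy member one of 33.8 kcal/mol; the gap is 1.8 kcal/mol, and the lower barrier is the methoxy member's.

The cyano member comes to a barrier of 34.9 kcal/mol at B3LYP-D3(BJ)/def2-TZVP, the methoxy member to one of 34.0 kcal/mol, a gap of 0.9 kcal/mol: too close to call.

The change from B3LYP-D3(BJ)/def2-SVP to B3LYP-D3(BJ)/def2-TZVP moves the cyano member's barrier by -0.7 kcal/mol and the methoxy member's by +0.2 kcal/mol; the gap, the methoxy member's barrier less the cyano member's, goes from -1.8 kcal/mol to -0.9 kcal/mol: a move of 0.9 kcal/mol.

For the 399 pairs counted in this class, which 336 reactions make up, barriers move by 1.3 kcal/mol in the median, gaps by 0.3 kcal/mol, each taken without its sign; in eight of ten pairs the gap moves by 1.0 kcal/mol at most; 266 of the pairs have a gap that is called at B3LYP-D3(BJ)/def2-SVP: at B3LYP-D3(BJ)/def2-TZVP the order is kept in 243 of these, turned round in none and too close to call in 23; the count takes in this pair too.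

When a further pair of the class is taken up, the gap at B3LYP-D3(BJ)/def2-TZVP is estimated as the gap at B3LYP-D3(BJ)/def2-SVP, plus or minus 1.0 kcal/mol in eight cases of ten; a barrier by itself moves by 1.3 kcal/mol in the median, at least twice as far as a gap (0.3 kcal/mol); the 1.0 kcal/mol comes from the spread of the gaps' moves and says nothing of the error of either level.

Here the gap moves by 0.9 kcal/mol, which is within the allowance of 1.0 kcal/mol; the order of the two is called at B3LYP-D3(BJ)/def2-SVP and too close to call at B3LYP-D3(BJ)/def2-TZVP.

How often such an estimate holds was counted on some computed cases of the class; for further cases it may hold less often.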